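`Fc1cc(F)cc([C+]([CH:3]=[CH2:1])[CH:5]=[CH2:2])c1>>Fc1cc(F)cc(C2=[CH:5][CH2:2][CH2:1][CH+:3]2)c1`

`Fc1ccc([C+]([CH:3]=[CH2:1])[CH:5]=[CH2:2])cc1>>Fc1ccc(C2=[CH:5][CH2:2][CH2:1][CH+:3]2)cc1`

As drawn, from left to right, either reaction is a 4 pi electrocyclic ring closure of a pentadienyl cation.

The single change between the two structures is the fluorine substitution on the aryl ring: the 3,5-difluorophenyl member has a fluorine atom at both meta positions, and the 4-fluorophenyl member has one at the para position. In either member the reactant is an open-chain cation, whose central carbon bears the formal positive charge, the aryl ring and two vinyl groups. One vinyl group runs from C3 to its terminal methylene carbon C1, the other from C5 to its terminal methylene carbon C2. In both reactions the two chain ends join: C1-C2 forms. C1-C3 drops to a single bond, and C5-C2 drops to a single bond. The aryl ring sits on the central carbon, an atom next to C3 and C5 and two bonds from C1 and C2. The fluorine atoms stand further off, on carbons of the aryl ring, and no bond to that ring forms or breaks. Each product contains a five-membered carbon ring. In this ring the aryl-bearing carbon is double-bonded to C5, C1 and C2 are methylene carbons, and the formal positive charge stands on C3.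

Either member's barrier starts from the reactant at its lowest located minimum; electronic energy and the gas phase apply to every barrier here; the energies at both levels rest on the geometries optimised at B3LYP-D3(BJ)/def2-SVP; which barrier is the lower is said only for gaps over 1.0 kcal/mol. At M06-2X/def2-TZVP the calculation gives 10.3 kcal/mol for the 3,5-difluorophenyl member and 13.3 kcal/mol for the 4-fluorophenyl member; the gap is 3.0 kcal/mol, and the lower barrier is the 3,5-difluorophenyl member's. At ωB97M-V/def2-TZVP, the 3,5-difluorophenyl member has a barrier of 9.3 kcal/mol and the 4-fluorophenyl member one of 12.4 kcal/mol; between the two lies a gap of 3.1 kcal/mol, the 3,5-difluorophenyl member being the lower. The barriers move by -1.0 kcal/mol for the 3,5-difluorophenyl member and by -0.9 kcal/mol for the 4-fluorophenyl member between M06-2X/def2-TZVP and ωB97M-V/def2-TZVP; the gap between the two, counted as the 4-fluorophenyl member's barrier less the 3,5-difluorophenyl member's, changes from +3.0 kcal/mol to +3.1 kcal/mol, by 0.1 kcal/mol. Among 72 counted pairs that 38 reactions of the class form, the median size of a barrier's move is 0.9 kcal/mol, that of a gap's move 0.2 kcal/mol; 0.4 kcal/mol or less is the move of eight gaps in ten; taken over the 63 pairs whose gap is called at M06-2X/def2-TZVP: the same order at ωB97M-V/def2-TZVP in 61, the other order in none, too close to call in 2; the class's count takes in this pair too. If a further pair of this class is in question, what the gap is at M06-2X/def2-TZVP serves as the estimate at ωB97M-V/def2-TZVP, and eight of ten stay within 0.4 kcal/mol of that; the barriers themselves move at least twice as far: 0.9 kcal/mol in the median against 0.2 kcal/mol; none of these numbers says how accurate either level is. Worked on this pair: a move of 0.1 kcal/mol, within the allowance of 0.4 kcal/mol; the pair's order holds: the 3,5-difluorophenyl member has the lower barrier at M06-2X/def2-TZVP and at ωB97M-V/def2-TZVP.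

How often such an estimate holds was counted on some computed cases of the class; for further cases it may hold less often.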